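The bonds to be made and broken can be read off the reaction as drawn, `Cl[B-:3](Cl)([CH2:9][CH:4]=[CH2:6])[N+:1](C1CC1)=[CH2:5]>>Cl[B:3](Cl)[N:1](C1CC1)[CH2:5][CH2:6][CH:4]=[CH2:9]`: C6-C5 forms and C9-B3 breaks. As drawn, from left to right, this step is a transfer of the allyl group from boron to the imine carbon within the adduct of an allylborane with an imine, over a ring of six, giving an aminoborane.

In the reactant, B3 carries two chlorine atoms, the allyl group through C9, and N1, with a formal negative charge on B3 and a formal positive charge on N1. N1 also carries the cyclopropyl group and is doubly bonded to the methylene carbon C5. The terminal carbon of the allyl group, C6, is the atom that bonds to C5. C4-C9 rises to a double bond, while C6-C4 and N1-C5 each drop to a single bond. The product carries no formal charges, and B3 keeps both chlorine atoms and its bond to N1.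

At the saddle point the reacting atoms form a ring of six atoms, and its shape is a boat. That saddle point and the minima on both sides were optimised at B3LYP-D3(BJ)/def2-SVP, and every other level in this discussion is a single point on those structures. How high is the barrier to this step? How far does that number differ from one level to another, and what does each level give for the energy of the whole step? For the numbers that come, unless something else is named, an energy here is an electronic energy at B3LYP-D3(BJ)/def2-SVP in the gas phase and a barrier is counted from the reactant at its lowest located minimum.

For the structures as they stand, the calculation finds a barrier of 13.8 kcal/mol above the reactant at its lowest located minimum, in electronic energy at B3LYP-D3(BJ)/def2-SVP in the gas phase. The first of five single points yields a barrier of 15.6 kcal/mol above the reactant at its lowest located minimum, in electronic energy at B3LYP/6-31G(d)//B3LYP-D3(BJ)/def2-SVP in the gas phase. The second yields a barrier of 15.3 kcal/mol above the reactant at its lowest located minimum, in electronic energy at M06-2X/6-31G(d)//B3LYP-D3(BJ)/def2-SVP in the gas phase. With the functional kept and the basis set changed, the third yields a barrier of 16.4 kcal/mol above the reactant at its lowest located minimum, in electronic energy at M06-2X/6-311+G(d,p)//B3LYP-D3(BJ)/def2-SVP in the gas phase. The last two single points share one basis set: the fourth yields a barrier of 17.1 kcal/mol above the reactant at its lowest located minimum, in electronic energy at ωB97X-D/def2-TZVP//B3LYP-D3(BJ)/def2-SVP in the gas phase, and the fifth yields a barrier of 12.8 kcal/mol above the reactant at its lowest located minimum, in electronic energy at PBE0-D3(BJ)/def2-TZVP//B3LYP-D3(BJ)/def2-SVP in the gas phase.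

Now the energy of the whole step, with C6-C5 made and C9-B3 broken. The level of the geometry itself assigns a reaction energy that comes to -23.9 kcal/mol between the reactant and the product, each at its lowest located minimum, in electronic energy at B3LYP-D3(BJ)/def2-SVP in the gas phase. The first single point returns a reaction energy that comes to -24.6 kcal/mol between the reactant and the product, each at its lowest located minimum, in electronic energy at B3LYP/6-31G(d)//B3LYP-D3(BJ)/def2-SVP in the gas phase. The second returns a reaction energy that comes to -24.0 kcal/mol between the reactant and the product, each at its lowest located minimum, in electronic energy at M06-2X/6-31G(d)//B3LYP-D3(BJ)/def2-SVP in the gas phase, and the third returns a reaction energy that comes to -22.9 kcal/mol between the reactant and the product, each at its lowest located minimum, in electronic energy at M06-2X/6-311+G(d,p)//B3LYP-D3(BJ)/def2-SVP in the gas phase. The fourth has a reaction energy that comes to -25.4 kcal/mol between the reactant and the product, each at its lowest located minimum, in electronic energy at ωB97X-D/def2-TZVP//B3LYP-D3(BJ)/def2-SVP in the gas phase. The fifth has a reaction energy that comes to -24.1 kcal/mol between the reactant and the product, each at its lowest located minimum, in electronic energy at PBE0-D3(BJ)/def2-TZVP//B3LYP-D3(BJ)/def2-SVP in the gas phase.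

How far do the barriers stand from the figure at the geometry's own level? Taking the single points in the same order, for the first, from B3LYP-D3(BJ)/def2-SVP to B3LYP/6-31G(d)//B3LYP-D3(BJ)/def2-SVP the barrier, counted from the reactant at its lowest located minimum, rises by 1.8 kcal/mol; both barriers are in electronic energy in the gas phase. For the second, from B3LYP-D3(BJ)/def2-SVP to M06-2X/6-31G(d)//B3LYP-D3(BJ)/def2-SVP the barrier, counted from the reactant at its lowest located minimum, rises by 1.5 kcal/mol; both barriers are in electronic energy in the gas phase. For the third, from B3LYP-D3(BJ)/def2-SVP to M06-2X/6-311+G(d,p)//B3LYP-D3(BJ)/def2-SVP the barrier, counted from the reactant at its lowest located minimum, rises by 2.6 kcal/mol; both barriers are in electronic energy in the gas phase. For the fourth, from B3LYP-D3(BJ)/def2-SVP to ωB97X-D/def2-TZVP//B3LYP-D3(BJ)/def2-SVP the barrier, counted from the reactant at its lowest located minimum, rises by 3.3 kcal/mol; both barriers are in electronic energy in the gas phase.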